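On seeing `C[C:9](C)([NH:7][CH:5](O)O)[CH3:4]>>C[C:9](C)=[CH2:4].O[C:5](O)=[NH:7].[H][H]`, the forecaster thought of a fragmentation run through a ring of six atoms, a hydrogen version of a retro-ene reaction. The drawing is easy to read. C9 carries three carbons, one of them C4, and is bonded to N7. C5 carries two hydroxyl groups, N7 and H5, and H4 is bonded to C4. On the right stand an alkene, dihydrogen and a carbon with two hydroxyl groups and a double bond to nitrogen. In this step C4-H4, C9-N7 and C5-H5 break, H5-H4 forms, and C9-C4 and C5-N7 each rise to a double bond.

The forecaster judged that the hydroxyl groups on C5 and the methyl groups on C9 would help only modestly. It reasoned that pulling two hydrogens off carbon should be costly and that the overall change should be uphill. It concluded that the barrier should stand well above ordinary retro-ene values. The forecaster argued that an uphill step should have a transition state that looks like the products. It expected H5-H4 to form only once both hydrogens were largely detached. It expected C4-H4 to be stretched well past a normal carbon-hydrogen bond and C9-N7 to be drawn out with much of its bond order gone. The forecaster concluded that the transition state would be late.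

The calculation takes over here, and what follows is electronic energy at M06-2X/def2-TZVP on geometries from B3LYP-D3(BJ)/def2-SVP in the gas phase wherever nothing else is named, with each barrier counted from the minimum at the reactant end of the path. How high is the climb? On the geometries optimised at B3LYP-D3(BJ)/def2-SVP, the saddle point's and those of the minima on both sides, the barrier in electronic energy above the minimum at the reactant end of the path in the gas phase comes to 79.3 kcal/mol at B3LYP-D3(BJ)/def2-SVP, 88.7 kcal/mol at ωB97M-V/def2-TZVP and 89.1 kcal/mol at M06-2X/def2-TZVP. The blind forecast of 60.0 kcal/mol for the barrier in electronic energy above the minimum at the reactant end of the path at M06-2X/def2-TZVP//B3LYP-D3(BJ)/def2-SVP in the gas phase lies 29.1 kcal/mol under the calculated value. The energy balance of the step is a reaction energy of 29.3 kcal/mol in electronic energy between the minima at the two ends of the path at M06-2X/def2-TZVP//B3LYP-D3(BJ)/def2-SVP in the gas phase.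

The motion across the top comes with a single imaginary frequency of 1197i cm-1. Along the path the bonds change in one stage. Which bonds carry that motion? Of the stretching of the four forming and breaking bonds in the imaginary mode, C4-H4 makes up 37%, and of the stretching of the four forming and breaking bonds in the imaginary mode, C5-H5 makes up 32%. For the other two bonds, of the stretching of the four forming and breaking bonds in the imaginary mode, H5-H4 makes up 30%, and of the stretching of the four forming and breaking bonds in the imaginary mode, C9-N7 makes up 1%.

Now the bonds one at a time, beginning with the methyl carbon and its hydrogen. The calculation has C4-H4 measuring 1.10 Å at the reactant end of the path and C4-H4 measuring 1.43 Å at the transition state. The forecast of 1.50 Å for C4-H4 is 0.07 Å longer than the calculated value and counts as a hit. At the carbon-nitrogen bond the optimised structures give C9-N7 measuring 1.47 Å at the reactant end of the path and C9-N7 measuring 2.20 Å at the transition state. On that stretch, the forecast of 2.05 Å for C9-N7 is 0.15 Å shorter than the calculated value and counts as a hit. The hydrogen on C5 has C5-H5 measuring 1.11 Å at the reactant end of the path and C5-H5 measuring 1.55 Å at the transition state. The new bond between the two hydrogens shows H5-H4 measuring 0.95 Å and H5-H4 measuring 0.76 Å at the product end of the path.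

For what comes next, the charges are IAO charges and the bond orders are of Wiberg's kind, in the IAO basis, at B3LYP-D3(BJ)/def2-SVP. The hydrogen from C5 bears a charge of 0.09 e on H5 at the reactant end of the path and a charge of -0.06 e on H5 at the transition state. The nitrogen bears a charge of -0.42 e on N7 at the reactant end of the path and a charge of -0.54 e on N7 at the transition state. Among the breaking bonds, the bond order of C9-N7 at the transition state, 0.33, is smaller than that of C4-H4, 0.41. Likewise, the bond order of C9-N7 at the transition state, 0.33, and that of C5-H5, 0.33, are about the same. The three bonds still to name have an H5-H4 bond order of 0.48 at the transition state, a C9-C4 bond order of 1.41 and a C5-N7 bond order of 1.47.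

How far has each bond come? C4-H4 stands at 57% of its change in bond order, and H5-H4 stands at 48% of its change in bond order. C9-N7 stands at 66% of its change in bond order, and C5-H5 stands at 64% of its change in bond order. At the transition state, C9-N7 and C5-H5 are about equally far along. The four forming and breaking bonds have made 59% of their change in bond order on average at the transition state. As for where this point lies along the path, the blind forecast that the transition state would be late does not hold: the transition state is central.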